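Notes on two reactions, the isopropyl member first, then the ethyl member: `CS[C:2](=[S:3])[O:8][C@@H:5](C)[CH3:9]>>CS[C:2]([SH:3])=[O:8].C[CH:5]=[CH2:9]` and `CS[C:2]([O:8][CH2:5][CH3:9])=[S:3]>>[CH2:9]=[CH2:5].CS[C:2](=[O:8])[SH:3]`. Read from left to right, both reactions drawn here are of one class: each is a Chugaev elimination.

One change only: the group on O8 is isopropyl in the isopropyl member and ethyl in the ethyl member. C5, the carbon on O8, carries a methyl group and a hydrogen in the isopropyl member and two hydrogens in the ethyl member. That methyl group is the whole difference, and it sits directly on C5, an atom that loses a bond. Each reactant is a xanthate: C2 is double-bonded to S3 and single-bonded to O8 and to the sulfur of a methylthio group. In both, H9-S3 forms, H9-C9 breaks and C5-O8 breaks, through a ring of six atoms at the transition state. C9-C5 rises to a double bond, O8-C2 rises to a double bond, and C2-S3 drops to a single bond. The alkene product is propene for the isopropyl member and ethene for the ethyl member; the other product in both is the same dithiocarbonate, with the former H9 on S3.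

One set of geometries, from B3LYP-D3(BJ)/def2-SVP, serves both levels; a gap is called only where it is larger than 1.0 kcal/mol; the kind of energy and the medium stay the same throughout: electronic energy, in the gas phase; either member's barrier starts from the reactant at its lowest located minimum. The barriers at B3LYP-D3(BJ)/def2-SVP are 36.5 kcal/mol for the isopropyl member and 40.0 kcal/mol for the ethyl member: the isopropyl member has the lower barrier, by 3.5 kcal/mol. At B3LYP-D3(BJ)/def2-TZVP the calculation gives 34.7 kcal/mol for the isopropyl member and 38.3 kcal/mol for the ethyl member: the isopropyl member has the lower barrier, by 3.6 kcal/mol. The barriers move by -1.8 kcal/mol for the isopropyl member and by -1.7 kcal/mol for the ethyl member between B3LYP-D3(BJ)/def2-SVP and B3LYP-D3(BJ)/def2-TZVP; the gap between the two, counted as the ethyl member's barrier less the isopropyl member's, changes from +3.5 kcal/mol to +3.6 kcal/mol, by 0.1 kcal/mol. Taking the counted pairs of the class together, 75 pairs of 92 reactions, by size, the median move is 1.8 kcal/mol for a barrier and 0.6 kcal/mol for a gap, and eight gaps of ten move by 1.1 kcal/mol or less; where the gap is called at B3LYP-D3(BJ)/def2-SVP, in 56 pairs, the order holds at B3LYP-D3(BJ)/def2-TZVP in 43, turns in none and is too close to call in 13; this pair is one of those counted. With a further pair of the class in view, the gap at B3LYP-D3(BJ)/def2-SVP stands for the gap at B3LYP-D3(BJ)/def2-TZVP, give or take 1.1 kcal/mol in eight cases of ten; a barrier by itself moves by 1.8 kcal/mol in the median, at least twice as far as a gap (0.6 kcal/mol); the 1.1 kcal/mol comes from the spread of the gaps' moves and says nothing of the error of either level. This pair's own move of the gap, 0.1 kcal/mol, lies within the 1.1 kcal/mol that covers eight cases of ten; the isopropyl member has the lower barrier at B3LYP-D3(BJ)/def2-SVP and at B3LYP-D3(BJ)/def2-TZVP alike: the order holds.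

How often such an estimate holds was counted on some computed cases of the class; for further cases it may hold less often.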